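Question: which bonds change when this one molecule comes apart into two, and how high is the barrier of that step?

A trimethylsilyloxy group, a methyl group and a doubly bound oxygen sit on or next to the reacting atoms of `C[Si](C)(C)O[CH2:2][CH2:7][Se@@:3](C)=[O:6]>>C[Se:3][OH:6].C[Si](C)(C)O[CH:2]=[CH2:7]`. The step drawn here, read from left to right, is a selenoxide syn elimination.

The reactant `C[Se@@:3](=[O:6])[CH2:7][CH2:2]O[Si](C)(C)C` holds a chain of two carbons, C2 and C7, with a heteroatom at each end. C2 bears the oxygen of the trimethylsilyloxy group, H2 and a second hydrogen; the silicon behind that oxygen carries three methyl groups. C7 bears two hydrogens and Se3. Se3 bears C7, a methyl group and O6, which is drawn with a double bond to selenium, and the drawing gives the selenium a defined configuration. The path from O6 to C2 runs through Se3 and C7, all within the one molecule.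

Five bonds change. The C7-Se3 bond breaks, the H2-C2 bond breaks, the H2-O6 bond forms, Se3-O6 drops to a single bond, and C2-C7 rises to a double bond. H2 is the one hydrogen that changes partner; the second hydrogen on C2 and both hydrogens on C7 stay in place. The carbon-oxygen bond at C2, the silicon-oxygen bond and the bond from selenium to its methyl group also stay. Two molecules result: `C[Se:3][OH:6]`, in which O6 now bears the former H2, and `[CH2:7]=[CH:2]O[Si](C)(C)C`, whose new double bond joins C2, left with the silyloxy oxygen and one hydrogen, to C7, now a terminal methylene.

In this class one molecule passes through the saddle point; level, geometries and harmonic frequencies: B3LYP-D3(BJ)/def2-SVP; an ideal gas, 298.15 K, 1 atm; barriers count from the reactant at its lowest located minimum. A Gibbs free energy of activation adds to the electronic barrier the changes in zero-point energy, thermal enthalpy and, times minus the temperature, entropy. 22.0 kcal/mol in electronic energy, 17.6 kcal/mol in free energy: a correction of -4.4 kcal/mol. One molecule keeps its translation and nearly all its rotation: the entropy term alone comes to -0.6 kcal/mol. In the 69 reactions counted for this class the median correction is -3.6 kcal/mol, four in five from -4.3 kcal/mol to -3.0 kcal/mol; here it lies under that range. Taking 3.6 kcal/mol off the electronic barrier of each of these reactions gave the one in free energy to within 0.7 kcal/mol in at least four cases in five: the margin to keep. Here: 18.4 kcal/mol with the median correction, 17.6 kcal/mol by the calculation: 0.8 kcal/mol apart, outside the margin. On the same geometries the more reliable ωB97M-V/def2-TZVP gives this step an electronic barrier of 30.3 kcal/mol.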